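`FC(F)(F)[C:8]#[N+:9][CH-:1]/[CH:5]=[CH:4]\[CH3:7]`

A trifluoromethyl group sits on the nitrile carbon C8, and a methyl group, C7, sits on C4 at the far end of the vinyl group, in the reactant `FC(F)(F)[C:8]#[N+:9][CH-:1]/[CH:5]=[CH:4]\[CH3:7]`. The product is `FC(F)(F)/[CH:8]=[N:9]/[CH:1]=[CH:5]\[CH:4]=[CH2:7]`. As drawn, from left to right, this step is a [1,6] shift of hydrogen from a methyl group, cis to the dipole on the far carbon of the vinyl group, to the nitrile carbon of a C-vinyl nitrile ylide, giving a 2-azatriene. C8 carries the trifluoromethyl group and a triple bond to N9, and it bears no hydrogen. N9 has the formal positive charge. The formal negative charge stands on C1, which carries one hydrogen and is joined to the vinyl carbon C5. C5 is double-bonded to C4, and C4 carries one hydrogen besides C7. The atom that changes partners is H7, one of the three hydrogens on C7. The H7-C7 bond breaks and the new H7-C8 bond forms. C7-C4 rises to a double bond, C5-C1 rises to a double bond, and C4-C5 drops to a single bond. In the product both formal charges are gone, C8 bears the former H7 and the trifluoromethyl group, its link to N9 is a double bond, and C7 is a methylene end. Barriers from the reactant at its lowest located minimum, in electronic energy, in the gas phase, on geometries optimised at B3LYP-D3(BJ)/def2-SVP. 15.5 kcal/mol at B3LYP/def2-SVP, 13.2 kcal/mol at B3LYP-D3(BJ)/def2-SVP: this step's barrier moves by -2.3 kcal/mol between the two. In its class the 166 steps computed alike have a median move of -1.9 kcal/mol; eight of ten are found in the span from -3.2 kcal/mol to -0.7 kcal/mol: this step lies inside that span. For a next step computed alike, put the B3LYP-D3(BJ)/def2-SVP barrier at the B3LYP/def2-SVP barrier plus the class's median, allowance 1.3 kcal/mol: it held in eight of ten or more of these steps. If nothing is added, this step's barrier at B3LYP/def2-SVP is 2.3 kcal/mol off the one at B3LYP-D3(BJ)/def2-SVP; the sum comes to 13.6 kcal/mol with the median, 0.4 kcal/mol away: within the allowance. This step belongs to the 166 steps counted.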